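The groups next to the metal come first in this step: `C[C:2](c1ccc(-c2ccc(N)cc2)s1)=[O:4].[IrH+:7]<-1<-2<-3<-4<-5([N:5](CC[NH2:6]5)S(=O)(C)=O)<-[c]5([c]1(C)[c-]2([c]3([c]54C)C)C)C>>C[C@H:2](c1ccc(-c2ccc(N)cc2)s1)[OH:4].[Ir+:7]<-1<-2<-3<-45(<-[c]6([c]4(C)[c-]3([c]1(C)[c]26C)C)C)[N:5](S(C)(=O)=O)CC[NH:6]5`. At the start Ir7 holds pentamethylcyclopentadienyl and a mesylated ethylenediamine. Ir7 also holds H7, N6 holds H6, and the mesyl group sits on N5. The charges drawn on the metal and on its ring cancel, and the complex is neutral. The ketone carbon C2 carries a methyl group and a thiophene ring, and that ring bears an aminophenyl group. What happens here is the reduction of a carbonyl group by an iridium hydride and the amine bound beside it. By the drawing, C2-H7 and O4-H6 form, and Ir7-H7 and N6-H6 break. The source of both energies and geometries is a neural network potential, OrbMol v2. The two drawn molecules lie together as a single complex at the start and at the end. In the arrangement computed, the aromatic ring on C2 faces the ring ligand of Ir7.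

The forecaster saw the drawing, the kind of step, the method and a note on the starting form, but no number. The forecaster reasoned that the electron-rich ring ligand helped H7 leave, while the strong iridium-hydride bond held it back. It took the mesyl group on N5 to draw electron density from the metal and the chelate, to make the amido product easier to reach, and to acidify H6, letting H6 hold O4 from the start and polarise the carbonyl. It expected hydride transfer to lead and proton transfer to lag within one concerted step. The forecaster judged the ketone the weak partner, for the aminophenyl group pushed electrons through the thiophene ring into C2, and it reasoned that the loss of that conjugation on reduction raised the barrier and set the saddle point later. Attractive contact between the aromatic ring and the ring ligand seemed likely to repay part of the crowding. The hydrogen bond already present in the starting minimum entered its estimate of the barrier as well. The forecaster judged the end, an amido complex held to the alcohol, to lie uphill, as dehydrogenating the metal cost somewhat more than reducing this ketone returned.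

The calculation follows the path atom by atom, and the geometry comes first. At the transition state the hydride lies nearer to carbon than to the metal but still bridges both, and the proton is on the move. Ir7-H7 moves from 1.61 Å at the outset to 1.93 Å at the top, and the guess for Ir7-H7 at the transition state, 1.77 Å, ended up 0.16 Å too short. C2-H7 is 1.23 Å at the top and 1.10 Å at the finish, and the guess for C2-H7 in the transition state, 1.47 Å, turned out 0.24 Å too long. N6-H6 passes from 1.02 Å at the outset to 1.14 Å at the top. The angle Ir7-H7-C2 is 154° at the top, and the angle N6-H6-O4 measures 166° at the top. At the outset O4-C2 is 1.22 Å, at the top 1.33 Å, at the finish 1.41 Å, and at the finish O4-H6 is 0.99 Å. The saddle-point length of O4-H6 is left out, as the method fixes it less well. Ir7-N6 is 2.15 Å at the outset, 2.09 Å at the top and 1.99 Å at the finish, and Ir7-N5 passes from 2.12 Å through 2.07 Å at the top to 2.01 Å. The end form is an alcohol on C2, with the amido nitrogen N6 still held on Ir7.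

The energies follow. OrbMol v2 approximates ωB97M-V/def2-TZVPD, and a small network trained at this level on like steps corrected its electronic energies. Zero-point energy is left out of the electronic energies, and a hydrogen moves in this step. Numbers mean gas-phase electronic energy, measured from the first minimum. The path passes through a saddle point 23.8 kcal/mol above the start. The start is one located arrangement of the partners, in one conformer, which need not be the lowest. The guess for the barrier, 12.0 kcal/mol, turned out 11.8 kcal/mol too low. The second minimum sits 8.6 kcal/mol above the first, which leaves 15.2 kcal/mol for the reverse step. The guess for end minus start, 6.0 kcal/mol, turned out 2.6 kcal/mol too low.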